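Question: for the addition of `COC#N` to `C/C=C/O`, state what happens in the step and how its barrier moves when the level of theory is changed.

Answer. Start with the groups around the reacting atoms. In `C[O:9][C:4]#N`, O9 carries a methyl group and is bonded to C4, the carbon of the cyano group. In `C/[CH:8]=[CH:3]/O`, C8 and C3 are joined by a double bond; C8 bears a methyl group and C3 bears a hydroxyl group. The product `C[O:9][CH:3](O)[CH:8](C)[C:4]#N` shows the methoxy oxygen on C3 and the cyano carbon on C8. Reading the structures against each other, C4-C8 forms, O9-C3 forms, O9-C4 breaks, and C3-C8 drops to a single bond. At the saddle point the reacting atoms C4, C8, C3 and O9 form a ring of four atoms.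

The saddle point and the minima on both sides were optimised at B3LYP-D3(BJ)/def2-SVP; every other level is a single point on those geometries. Two questions are open. By how much does the barrier move on going from the geometry's own level to each of the others? And how high is it at each?

The convention comes before any energy: what follows is electronic energy at B3LYP-D3(BJ)/def2-SVP in the gas phase wherever nothing else is named, with each barrier counted from the separated molecules.

The dispersion term is taken by itself to begin with: at B3LYP-D3(BJ)/def2-SVP, in electronic energy, the D3(BJ) dispersion term lowers the barrier, counted from the separated molecules, by 5.3 kcal/mol. Now the change of level, starting with the Minnesota one: the calculation finds that in electronic energy in the gas phase, the change from B3LYP-D3(BJ)/def2-SVP to M06-2X/def2-TZVP//B3LYP-D3(BJ)/def2-SVP raises the barrier, counted from the separated molecules, by 9.2 kcal/mol. For the remaining level the calculation finds that in electronic energy in the gas phase, the change from B3LYP-D3(BJ)/def2-SVP to ωB97M-V/def2-TZVP//B3LYP-D3(BJ)/def2-SVP raises the barrier, counted from the separated molecules, by 5.5 kcal/mol.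

With the shifts stated, the barriers themselves can be set down, and according to the calculation the barrier in electronic energy above the separated molecules in the gas phase, always with the saddle point and the minima on both sides as optimised at B3LYP-D3(BJ)/def2-SVP, comes to 32.5 kcal/mol at B3LYP-D3(BJ)/def2-SVP, 37.8 kcal/mol at B3LYP/def2-SVP, 41.7 kcal/mol at M06-2X/def2-TZVP and 38.0 kcal/mol at ωB97M-V/def2-TZVP.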